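Which bonds change in the step `CC(C)[C:6]1=[C:4](Cl)[CH2:9][S:2](=O)(=O)[CH2:7]1>>CC(C)[C:6]([C:4](Cl)=[CH2:9])=[CH2:7].O=[S:2]=O`, and how high is its barrier?

C6 carries an isopropyl group and C4 carries a chlorine atom, and these two carbons share the double bond of the ring. Next to them stand two methylene carbons: C7 is bonded to C6, and C9 is bonded to C4. Both methylene carbons are bonded to S2, which carries two oxygen atoms as a sulfonyl group. The ring as drawn therefore has five members, C6, C4, C9, S2 and C7. The two carbon-sulfur bonds are different bonds as drawn: C7-S2 stands one bond away from the carbon with the isopropyl group, and C9-S2 stands one bond away from the carbon with the chlorine atom.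

The product side says what has to happen. Sulfur leaves with both its oxygen atoms as `O=[S:2]=O`, so C9-S2 and C7-S2 break. The four carbons left behind stay linked as a chain, running C7, C6, C4, C9, and the bonding along that chain has to change. C9-C4 rises to a double bond, C6-C7 rises to a double bond, and C4-C6 drops to a single bond. The result is the diene `[CH2:9]=[C:4](Cl)[C:6](=[CH2:7])C(C)C`, with methylene ends at C7 and C9, the chlorine atom on C4 and the isopropyl group on C6. One ring molecule thus gives two molecules, and the ring is gone.

How high is the barrier for this step?

Energies are electronic, at B3LYP-D3(BJ)/def2-SVP; the barrier is counted from the minimum at the reactant end of the path; each number in a solvent rests on single points at the gas-phase geometries and is set against the gas phase; 0.5 kcal/mol or less counts as about the same. The calculation finds a barrier of 20.8 kcal/mol in the gas phase for this loss of the sulfonyl group. For acetonitrile, the conductor-like model raises the barrier by 1.3 kcal/mol; SMD raises it by 1.6 kcal/mol. For toluene, the conductor-like model raises the barrier by 0.9 kcal/mol; SMD raises it by 1.1 kcal/mol. Between the two solvents in the conductor-like model the barrier differs by 0.4 kcal/mol, which counts as about the same. Charges are IAO charges. As drawn, the labelled atoms are S2 and the ring carbons C4, C6, C7 and C9; at them C9-S2 and C7-S2 break, C9-C4 and C6-C7 rise to double bonds, and C4-C6 drops to a single bond. At the transition state the labelled atoms bear 0.67 e less charge, signs aside, than at the reactant end of the path. Of every 100 steps computed alike whose labelled atoms bear over 0.10 e less charge, signs aside, at the transition state, acetonitrile in the conductor-like model lowers the barrier in 31, leaves it about the same in 36 and raises it in 33: this step is one of the 33 with the higher barrier; in SMD acetonitrile raises this step's barrier. On the same geometries the more reliable ωB97M-V/def2-TZVP gives this step a gas-phase barrier of 36.0 kcal/mol.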